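`c1ccc([Se:7]c2ccccn2)nc1.C[C:6](=[O:5])[O:2][OH:9]`

Study notes, straight from the drawing. Se7 is the selenium of the selenide and carries two pyridine rings, each bonded to it through the ring carbon next to the ring nitrogen. In the peracid, O2 and O9 are joined by a single bond, forming the peroxide unit. H9 is on the terminal oxygen O9, and the acetyl carbon C6 is on O2. C6 also has a methyl group and a double bond to O5.

The step as drawn: `c1ccc([Se:7]c2ccccn2)nc1.C[C:6](=[O:5])[O:2][OH:9]>>c1ccc([Se:7](c2ccccn2)=[O:9])nc1.C[C:6]([OH:5])=[O:2]`.

As drawn, from left to right, this step is an oxidation of a selenide to the selenoxide by a peracid.

The left side has two neutral molecules, the selenide and the peracid, and the right side has two neutral molecules, the selenoxide and acetic acid. In the selenoxide, O9 is the oxygen on selenium, and it has no hydrogen. Acetic acid is the carboxylic acid built from the acetyl part of the peracid, with the former H9 now on O5.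

Two bonds are new on the product side. Se7-O9 forms, drawn as a selenium-oxygen double bond, and H9-O5 forms as the oxygen-hydrogen bond of the acid. Two bonds are gone. O9-O2 breaks, which cuts the peroxide link, and O9-H9 breaks too.

The carboxyl group also changes in the drawing. O2-C6 rises to a double bond and C6-O5 drops to a single bond, making O2 the carbonyl oxygen of the acid and O5 its hydroxyl oxygen.

The class is one in which two molecules become two others; the level is B3LYP-D3(BJ)/def2-SVP in the gas phase, for geometries and harmonic frequencies too; both reaction energies are differences between the separate, relaxed molecules of the two sides, product side less reactant side. The correction of this step is -0.2 kcal/mol: its reaction energy is -24.3 kcal/mol in electronic energy and -24.5 kcal/mol with zero-point energy. The correction is a change in zero-point energy, the energy that every vibration keeps even at absolute zero: the product side's less the reactant side's. Across all classes, over 2,071 computed steps in which two molecules become two others (none larger than 23 non-hydrogen atoms), the correction has a median of +1.2 kcal/mol, and four in five lie between -0.2 kcal/mol and +1.8 kcal/mol; without a class to go by, the estimate is the electronic reaction energy plus 1.2 kcal/mol, give or take 1.4 kcal/mol. A step run backwards has the opposite correction, though, so that estimate holds only for steps like those counted. Within the class, over 36 counted steps, the correction has its median at -0.3 kcal/mol; -0.5 kcal/mol to -0.1 kcal/mol holds four of five; this step's own correction lies inside that range. To estimate the reaction energy with zero-point energy of a further step of this class, take 0.3 kcal/mol off its electronic reaction energy and allow 0.2 kcal/mol (how far that range reaches from its median); both margins are on the correction between the two kinds of energy, neither on the level's own error. Worked on this step, the rule by the count of molecules gives -23.1 kcal/mol; computed: -24.5 kcal/mol; 1.4 kcal/mol apart, inside the count's margin of 1.4 kcal/mol. The class's rule on this step: -24.3 kcal/mol less 0.3 kcal/mol gives -24.6 kcal/mol, 0.1 kcal/mol from the computed -24.5 kcal/mol, inside the class's margin of 0.2 kcal/mol; here the class's rule comes nearer.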